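`N#CC[C:9]1=[C:7](C(F)(F)F)[CH2:3][O:2][C:5](=O)[CH2:4]1>>N#CC[C:9]([C:7](C(F)(F)F)=[CH2:3])=[CH2:4].O=[C:5]=[O:2]`

`O=[C:5]1[CH2:4][C:9](c2cc(F)cc(F)c2)=[C:7](C(F)(F)F)[CH2:3][O:2]1>>O=[C:5]=[O:2].Fc1cc(F)cc([C:9](=[CH2:4])[C:7](C(F)(F)F)=[CH2:3])c1`

Each of the two reactions drawn here, read from left to right, is a retro-hetero-Diels-Alder loss of carbon dioxide from a 3,6-dihydro-2-pyranone to a diene.

Both members share one six-membered ring, made up of O2, C3, C7, C9, C4 and C5. O2 is the ring oxygen of a cyclic ester: it links C3, a methylene carbon, to C5, the carbonyl carbon. C4 is a second methylene carbon, placed between C5 and C9. The ring double bond joins C9 to C7, and C7 bears a trifluoromethyl group. Two ring bonds break, C4-C5 and C3-O2, and no bond forms between atoms that start out unbonded. Among the other ring bonds, C4-C9 rises to a double bond, C7-C3 rises to a double bond, O2-C5 rises to a double bond, and C9-C7 drops to a single bond. The one group that is changed stands on C9. In the cyanomethyl member it is a cyanomethyl group, bound through its methylene carbon, which carries the cyano group. In the 3,5-difluorophenyl member it is a benzene ring bound through one ring carbon, with fluorine on the two positions meta to that carbon. C9 is an end of neither breaking bond; it stands next to C4, an end of C4-C5. The products are carbon dioxide, made up of C5, O2 and the carbonyl oxygen, and a diene whose four-carbon chain runs C3, C7, C9, C4, with C3 and C4 as its methylene ends and the substituents of C7 and C9 still in place.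

Which barrier is the lower is said only for gaps over 1.0 kcal/mol; all barriers here are electronic energies in the gas phase; no structure is optimised anew for either level: the geometries are those of B3LYP-D3(BJ)/def2-SVP; either member's barrier starts from the reactant at its lowest located minimum.

The cyanomethyl member comes to a barrier of 41.3 kcal/mol at B3LYP/def2-SVP, the 3,5-difluorophenyl member to one of 40.0 kcal/mol; the gap is 1.3 kcal/mol, and the lower barrier is the 3,5-difluorophenyl member's.

For the cyanomethyl member the barrier at B3LYP-D3(BJ)/def2-SVP is 40.3 kcal/mol, for the 3,5-difluorophenyl member it is 38.5 kcal/mol: the two lie 1.8 kcal/mol apart, and the 3,5-difluorophenyl member has the lower barrier.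

Set against B3LYP/def2-SVP, B3LYP-D3(BJ)/def2-SVP moves the cyanomethyl member's barrier by -1.0 kcal/mol and the 3,5-difluorophenyl member's by -1.5 kcal/mol: the gap (the 3,5-difluorophenyl member's barrier less the cyanomethyl member's) goes from -1.3 kcal/mol to -1.8 kcal/mol and so moves by 0.5 kcal/mol.

With 387 pairs of 306 reactions of this class counted, by size, the median move is 0.9 kcal/mol for a barrier and 0.4 kcal/mol for a gap, and eight gaps of ten move by 1.0 kcal/mol or less; 253 of the pairs have a gap that is called at B3LYP/def2-SVP: at B3LYP-D3(BJ)/def2-SVP the order is kept in 236 of these, turned round in none and too close to call in 17; this pair is one of those counted.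

For a further pair of this class, the gap at B3LYP-D3(BJ)/def2-SVP is estimated as the gap at B3LYP/def2-SVP, plus or minus 1.0 kcal/mol in eight cases of ten; the barriers themselves move at least twice as far: 0.9 kcal/mol in the median against 0.4 kcal/mol; how true either level is lies outside these numbers.

The gap of this pair moves by 0.5 kcal/mol, which lies within the 1.0 kcal/mol that covers eight cases of ten; the 3,5-difluorophenyl member has the lower barrier at B3LYP/def2-SVP and at B3LYP-D3(BJ)/def2-SVP alike: the order holds.

How often such an estimate holds was counted on some computed cases of the class; for further cases it may hold less often.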